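In both reactants, `CCOC(=O)[C:8]1=[C:2](c2ccccc2)[O:4][C:6](=[O:3])[C:10]1=[O:7]` and `[O:3]=[C:6]1[O:4][C:2](c2ccccc2)=[C:8](C(=O)C(F)(F)F)[C:10]1=[O:7]`, a phenyl group sits on C2 of a five-membered ring that runs C8, C2, O4, C6, C10 and back to C8. C6 carries the carbonyl oxygen O3, and C10 carries the carbonyl oxygen O7. The one change stands on C8: an ethoxycarbonyl group in one member, a trifluoroacetyl group in the other. The two bonds that break are O4-C6 and C6-C10, and C6 leaves with O3 as carbon monoxide (`CCOC(=O)[C:8]1=[C:2](c2ccccc2)[O:4][C:6](=[O:3])[C:10]1=[O:7]>>CCOC(=O)[C:8]([C:2](c1ccccc1)=[O:4])=[C:10]=[O:7].[C-:6]#[O+:3]`). Along the way O4-C2 rises to a double bond, C8-C2 drops to a single bond, C10-C8 rises to a double bond and C6-O3 rises to a triple bond. No bond to C8 breaks; C8 is joined to C10, one end of the breaking C6-C10 bond.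

The forecaster reasoned that the ring would open by pushing electron density from O4 through C2 and C8 toward C10. It reasoned that a carbonyl on C8 able to accept that density should stabilize the transition state. The forecaster judged the trifluoroacetyl group to be the stronger acceptor because the ethoxy oxygen would compete for the pi system of the ester carbonyl. The forecaster expected similar ground-state stabilization from both groups. The forecaster concluded that the trifluoroacetyl member should have the lower barrier, and it guessed a size for the gap between the two.

Energies are given in electronic energy at ωB97M-V/def2-TZVP//B3LYP-D3(BJ)/def2-SVP in the gas phase, unless something else is named, and a barrier is counted from the reactant at its lowest located minimum. The blind forecast that the trifluoroacetyl member would have the lower barrier holds: the barrier in electronic energy above the reactant at its lowest located minimum at ωB97M-V/def2-TZVP//B3LYP-D3(BJ)/def2-SVP in the gas phase for the ethoxycarbonyl member, 28.3 kcal/mol, is higher than that for the trifluoroacetyl member, 26.8 kcal/mol. On the size of the gap, the blind forecast of 1.5 kcal/mol for the gap by which the trifluoroacetyl member would lie below the other, both barriers taken in electronic energy above the reactant at its lowest located minimum at ωB97M-V/def2-TZVP//B3LYP-D3(BJ)/def2-SVP in the gas phase, came out exactly right, which counts as a hit. Read from one member to the other, the barrier in electronic energy above the reactant at its lowest located minimum at ωB97M-V/def2-TZVP//B3LYP-D3(BJ)/def2-SVP in the gas phase of the trifluoroacetyl member lies 1.5 kcal/mol below that of the ethoxycarbonyl member.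

What happens at the two transition states? C6-C10 reaches C10, the ring neighbour of C8, and O4-C6 is the ring bond opposite C8. For the progress of these bonds, the bond orders are of Wiberg's kind, in the IAO basis and the charges are IAO charges, at B3LYP-D3(BJ)/def2-SVP. At the transition state of the ethoxycarbonyl member, O4-C6 is further along than C6-C10, and at the transition state of the trifluoroacetyl member, C6-C10 is less advanced than O4-C6. Set side by side, the two members are about the same in the share of its change in bond order that O4-C6 has made, the share of its change in bond order that C6-C10 has made, the charge on O4, the charge on C6 and the charge on C10, all at the transition state. Along the path, the transition state is late in both members. As for the two sides of the reaction, the reaction energy in electronic energy between the separate, relaxed molecules of the two sides at ωB97M-V/def2-TZVP//B3LYP-D3(BJ)/def2-SVP in the gas phase for the ethoxycarbonyl member, 12.2 kcal/mol, is higher than that for the trifluoroacetyl member, 11.0 kcal/mol. For the barriers at the level of the geometries, the barrier in electronic energy above the reactant at its lowest located minimum at B3LYP-D3(BJ)/def2-SVP in the gas phase for the ethoxycarbonyl member, 31.2 kcal/mol, and that for the trifluoroacetyl member, 30.4 kcal/mol, are about the same.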